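The bonds at stake, labelled in `[CH2:8]=[S+:6][O-:7].CO/[CH:3]=[CH:1]/C=O>>CO[C@@H:3]1[CH2:8][S:6][O:7][C@H:1]1C=O`, are C8-C3 and O7-C1, which form, and C8-S6 and C3-C1, which each drop to a single bond. As drawn, from left to right, this step is a 1,3-dipolar cycloaddition of a sulfine (a thiocarbonyl oxide) to an alkene. The sulfine `[CH2:8]=[S+:6][O-:7]` is a chain of three heavy atoms. C8 carries two hydrogens and is doubly bonded to S6, which bears the formal positive charge, and S6 is singly bonded to O7, which bears the formal negative charge. The alkene `CO/[CH:3]=[CH:1]/C=O` has one hydrogen on each of its two doubly bonded carbons, C3 and C1. A methoxy group stands on C3 and a formyl group on C1, and these two groups lie trans across the C3-C1 double bond. The new bonds are taken up by the two ends of the sulfine chain, C8 and O7, while S6 remains in the middle, still joined to both. C8 attaches to the methoxy-bearing carbon C3, and O7 attaches to the formyl-bearing carbon C1. At the saddle point the reacting atoms form a ring of five atoms, and the transition state is exo, with the formyl group s-cis to the C3-C1 double bond. The product `CO[C@@H:3]1[CH2:8][S:6][O:7][C@H:1]1C=O` holds a new saturated ring of five atoms, in which sulfur and oxygen are neighbours and the formal charges are gone. C3 now bears C8 beside its methoxy group, C1 bears O7 beside its formyl group, and both carbons are stereocentres. On geometries from B3LYP-D3(BJ)/def2-SVP throughout: electronic energies in the gas phase, with barriers from the separated molecules. Between M06-2X/def2-TZVP and ωB97M-V/def2-TZVP this step's barrier moves by +1.0 kcal/mol: from 23.2 kcal/mol to 24.2 kcal/mol. Of its class 423 steps are computed alike: for them that move has a median of +0.3 kcal/mol, and eight of ten lie between -0.3 kcal/mol and +0.8 kcal/mol: this step lies over the upper end of that span. The class's median move, +0.3 kcal/mol, is small: what counts on a next step of this class computed alike is the allowance: the barrier at M06-2X/def2-TZVP with the median added came within 0.6 kcal/mol of the barrier at ωB97M-V/def2-TZVP in eight of ten or more of these steps. Tried on this step: 23.5 kcal/mol expected, 24.2 kcal/mol found at ωB97M-V/def2-TZVP: off by 0.7 kcal/mol, outside the allowance.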